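Student: How high is the barrier of this step, and what does its transition state look like?

Tutor: Let us begin with what the forecaster could see, and what it could not. It could see the structures and was told which bonds change, along with the level and the medium; it could see no number of the calculation. Here is the step as drawn: `CC(=O)O[C:1]([CH:7]=[CH2:6])=[CH2:8].CC/[CH:9]=[N:5]/C>>CC[C@H:9]1[CH2:6][CH:7]=[C:1](OC(C)=O)[CH2:8][N:5]1C`. The step drawn here, read from left to right, is a hetero-Diels-Alder reaction of a diene with a heterodienophile. Partner A is `[CH2:6]=[CH:7][C:1](=[CH2:8])OC(C)=O`, which bears C1, C6, C7 and C8, and partner B is `CC/[CH:9]=[N:5]/C`, which bears N5 and C9. The drawn product is a six-membered ring of N5, C9, C6, C7, C1 and C8. Two bonds form, C6-C9 and C8-N5. C7-C1 rises to a double bond, while C6-C7, C1-C8 and C9-N5 each drop to a single bond. C1 carries the oxygen of the ester group, C9 an ethyl group and N5 a methyl group.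

Now follow the forecaster's reasoning. The forecaster reasoned that partner B should be a weak partner, since only alkyl groups would sit on its double bond and no acid would activate it. The forecaster thought the acetyl group would drain the lone pair of the ester oxygen. It reasoned that C8 should be the nucleophilic end, yet it would bond to nitrogen and leave the electrophilic carbon C9 to the other end. That mismatch should give a poor orbital match and allow little charge transfer. Joining two molecules would also cost translational and rotational freedom. The forecaster concluded that these costs should show up in the free energy of activation.

For the geometry, the forecaster reasoned that the mismatch should make the two new bonds form in a balanced way. It reasoned that C6-C9 should be somewhat further along, since two soft carbon ends would meet there. It expected the pyramidalizing nitrogen to hold C8-N5 back, since its lone pair would repel the approaching carbon. Both bonds were expected to stop short of their final lengths, and the forecaster concluded that the transition state should sit centrally along the path.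

Now to the calculation. The level is ωB97M-V/def2-TZVP//B3LYP-D3(BJ)/def2-SVP in the gas phase, the energies are given in free energy (harmonic, 1 M) and a barrier is counted from the separated molecules, unless something else is named. The saddle point carries a single imaginary frequency of 516i cm-1, and the path has a single stage. One number for the climb is a barrier that comes to 19.0 kcal/mol in electronic energy above the separated molecules at B3LYP-D3(BJ)/def2-SVP in the gas phase. The answer to your question of height is a barrier that comes to 37.1 kcal/mol in free energy (harmonic, 1 M) above the separated molecules at ωB97M-V/def2-TZVP//B3LYP-D3(BJ)/def2-SVP in the gas phase. The blind forecast of 33.0 kcal/mol for the barrier in free energy (harmonic, 1 M) above the separated molecules at ωB97M-V/def2-TZVP//B3LYP-D3(BJ)/def2-SVP in the gas phase came out 4.1 kcal/mol too low. Across the whole step the calculation has a reaction energy that comes to -16.3 kcal/mol in free energy (harmonic, 1 M) between the separate, relaxed molecules of the two sides at ωB97M-V/def2-TZVP//B3LYP-D3(BJ)/def2-SVP in the gas phase.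

Next, look at what each partner pays at the saddle point. The electronic distortion energy of partner A at B3LYP-D3(BJ)/def2-SVP in the gas phase, 22.5 kcal/mol, is larger than that of partner B, 8.3 kcal/mol. Set against that stands an electronic interaction energy of -11.9 kcal/mol between the two distorted partners at the transition state at B3LYP-D3(BJ)/def2-SVP in the gas phase.

Now the two forming bonds. The optimised structure shows C6-C9 measuring 2.44 Å at the transition state. The forecast of 2.20 Å for C6-C9 came out 0.24 Å too short. For the other forming bond it shows C8-N5 measuring 1.94 Å. The forecast of 2.40 Å for C8-N5 came out 0.46 Å too long. For scale, the path ends with C6-C9 measuring 1.55 Å at the product end of the path and C8-N5 measuring 1.46 Å.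

That leaves the look of the transition state. Charges are IAO charges and bond orders are Wiberg bond orders in the IAO basis, at B3LYP-D3(BJ)/def2-SVP. On that footing, C6-C9 has made 28% of its change in bond order at the transition state, and C8-N5 has made 48% of its change in bond order. The forecast that C6-C9 would be somewhat further along does not hold: C8-N5 is ahead. Over the pair, the two forming bonds have made 38% of their change in bond order on average. The blind forecast that the transition state would be central does not hold: the transition state is early.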